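A: On seeing `[C@@H](N[C@H]([C@H](C(=O)c1ccc(cc1)Cl)C)[C@](OCC(F)(F)F)([NH2+:7]CCC)[O-:3])(c1ccccc1)C.[c:2]1([nH:10]cccc1)=[O:8]>>C(C(F)(F)F)O[C@@]([OH:3])([C@@H]([C@H](C(c1ccc(cc1)Cl)=O)C)N[C@H](c1ccccc1)C)[NH:7]CCC.c1ccc[n:10][c:2]1[OH:8]`, the forecaster thought the pyridone would give one proton to the substrate and take another from it.

B: Read me the structures first.

A: In the substrate, N7 carries H7 and a positive charge, O3 carries a negative charge, and both atoms sit on one carbon. In the pyridone, N10 carries H10 and C2 carries O8. The bonds O3-H10 and H7-O8 form, while N7-H7 and N10-H10 break.

B: In kind, the step is a proton relay via 2-pyridone that turns a zwitterionic tetrahedral adduct into the neutral one.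

A: Yes, and the forecaster began from the two charges. It reasoned that the gas phase would leave them poorly stabilised.

B: What about the trifluoroethoxy group on that carbon?

A: The forecaster argued that this group would make O3 somewhat less basic, but mistakenly held that O3 would remain a far stronger base than the pyridone nitrogen anion, when O3, with the ammonium group on the same carbon, is in fact the weaker base. It judged that the ammonium group would remain a strong acid.

B: And the barrier?

A: The forecaster pictured the heavy atoms lying close together in the reactants. It assumed that a cyclic arrangement would allow nearly linear contacts. It concluded that the barrier should come mainly from shortening contacts that would be strong from the beginning.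

B: Would the two protons move evenly?

A: The forecaster expected an uneven transfer. It reasoned that the bare negative charge on O3 would pull H10 off N10 first. It expected N10-H10 to be clearly stretched at the saddle point. It argued that the basicity of O3 would have lengthened that bond in the reactants.

B: And H7?

A: The forecaster expected N7-H7 to be stretched less, since O8 should become strongly basic only once H10 had largely left.

B: Now the calculation. What stands behind its numbers?

A: Behind both geometries and energies stands a neural network potential named OrbMol v2.

A: Gas-phase electronic energy is meant, measured from the minimum on the reactant side; in that minimum the molecules form a single complex.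

B: What is the energy of the step overall?

A: This step has a reaction energy that comes to -2.8 kcal/mol from one end of the path to the other, the products lying together as one complex.

B: And the climb to the saddle point?

A: The calculation returns a 5.8 kcal/mol barrier. The blind forecast of 2.0 kcal/mol for the barrier turned out 3.8 kcal/mol too low. One arrangement and conformer of the partners was followed, and a lower one is not ruled out.

B: Now the geometry, with the two new bonds.

A: H7-O8 in the transition structure, 1.32 Å, is longer than O3-H10, 1.18 Å. The products have an O3-H10 separation of 0.99 Å at the product end and H7-O8 measuring 1.00 Å at the product end.

B: How do the bonds compare in bond order?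

A: GFN2-xTB yielded the bond orders, of Wiberg's kind. At the saddle point, the forming pair carries a bond order of 0.46 for O3-H10 in the transition state and a bond order of 0.33 for H7-O8. The breaking pair carries a bond order of 0.54 for N7-H7 and a bond order of 0.40 for N10-H10. The carbon-oxygen bond of the pyridone shows a bond order of 1.35 for O8-C2.

B: Take N7-H7.

A: The reactants have N7-H7 of length 1.05 Å at the start of the path, and the saddle point has an N7-H7 length of 1.19 Å in the transition structure. The forecast of 1.14 Å for N7-H7 ended up 0.05 Å too short.

B: And N10-H10?

A: The reactants have an N10-H10 distance of 1.04 Å at the reactant end of the path, and the saddle point has N10-H10 at 1.31 Å in the transition state. The guess of 1.30 Å for N10-H10 proved 0.01 Å too short. The potential was built to copy ωB97M-V with def2-TZVPD. The energy of the saddle point was lowered by three tenths of a kcal/mol, to match DFT on related steps. Zero-point energy is left out of the electronic energies, while a hydrogen moves in this step.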